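`[F:7][C:5][F:3].CC(C)(c1cccc([N+](=O)[O-])c1)[C:1]#[CH:4]>>CC(C)(c1cccc([N+](=O)[O-])c1)[C:1]1=[CH:4][C:5]1([F:7])[F:3]`

`[F:7][C:5][F:3].CC(C)(c1ccccc1)[C:1]#[CH:4]>>CC(C)(c1ccccc1)[C:1]1=[CH:4][C:5]1([F:7])[F:3]`

As drawn, from left to right, either reaction is an addition of a singlet carbene to an alkyne (a cyclopropene forms).

In both reactions the partner on the left is the same small molecule: one carbon, C5, carrying two fluorine atoms, F3 and F7. The alkyne has the same reacting end in both as well: a terminal triple bond, with C4 carrying the hydrogen and C1 joined to a carbon that bears two methyl groups and a benzene ring. C5 adds across that triple bond. Two new bonds form, C5-C4 and C5-C1, and no bond breaks as drawn. C4-C1 drops to a double bond.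

The one change lies on the benzene ring. The 3-nitrophenyl member carries a nitro group at the meta position, counted from the ring carbon that is joined to the dimethyl-bearing carbon; the phenyl member has a hydrogen at that position. The nitro group stands on no atom that gains a bond and on no neighbour of such an atom: along the shortest path between it and C1 lie three ring carbons and the dimethyl-bearing carbon.

The product of each reaction has a three-membered ring. Its ring atoms are C1, C4 and C5, with both fluorine atoms on C5. The 3-nitrophenyl member's product keeps the nitro group on its benzene ring, and the phenyl member's product has an unsubstituted benzene ring.

Both members' barriers are counted from the separated molecules; the geometries come from B3LYP-D3(BJ)/def2-SVP for both kinds of energy, the harmonic frequencies from the same level; the numbers compared are barriers at B3LYP-D3(BJ)/def2-SVP in the gas phase; at 1.0 kcal/mol or less a gap counts as too close to call; for the free energies every molecule counts as an ideal gas at 1 atm and 298.15 K; the free energy, unlike the electronic energy, counts that two separate molecules give up free motion to reach one saddle point.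

The barriers in electronic energy are 3.8 kcal/mol for the 3-nitrophenyl member and 5.7 kcal/mol for the phenyl member; the 3-nitrophenyl member's is the lower by 1.9 kcal/mol.

In free energy the calculation gives 16.1 kcal/mol for the 3-nitrophenyl member and 17.4 kcal/mol for the phenyl member; the gap is 1.3 kcal/mol, and the lower barrier is the 3-nitrophenyl member's.

From electronic energy to free energy the 3-nitrophenyl member's barrier moves by +12.3 kcal/mol and the phenyl member's by +11.7 kcal/mol; taken as the phenyl member's barrier less the 3-nitrophenyl member's, the gap is +1.9 kcal/mol in electronic energy and +1.3 kcal/mol in free energy, a move of 0.6 kcal/mol.

Across 79 counted pairs of 36 reactions in this class, by size, the median move is 11.8 kcal/mol for a barrier and 0.2 kcal/mol for a gap, and eight gaps of ten move by 0.5 kcal/mol or less; 33 of the pairs have a gap that is called in electronic energy: in free energy the order is kept in 30 of these, turned round in none and too close to call in 3; this pair is one of those counted.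

Where a further pair of the class comes in, the gap in free energy is estimated as the gap in electronic energy, plus or minus 0.5 kcal/mol in eight cases of ten; a barrier by itself moves by 11.8 kcal/mol in the median, at least twice as far as a gap (0.2 kcal/mol); these numbers leave aside how near the harmonic treatment comes to the truth.

Worked on this pair: a move of 0.6 kcal/mol, beyond the allowance of 0.5 kcal/mol; the order of the two holds, with the 3-nitrophenyl member the lower in electronic energy as in free energy.

How often such an estimate holds was counted on some computed cases of the class; for further cases it may hold less often.

On the same geometries the more reliable ωB97M-V/def2-TZVP gives electronic barriers of 10.9 kcal/mol for the 3-nitrophenyl member and 12.2 kcal/mol for the phenyl member.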